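`CC/[N:3]=[O+:4]/[CH2-:9].O[CH2:8]O`

Start with what is drawn. One molecule carries a chain of three reacting atoms: N3, which bears an ethyl group, is doubly bonded to the positively charged O4, and O4 holds the negatively charged methylene carbon C9. The other molecule is small: C8 bears two hydroxyl groups and two hydrogens, one of them H8. To fix the names, partner A is `[CH2-:9]/[O+:4]=[N:3]/CC`, which bears N3, O4 and C9, and partner B is `O[CH2:8]O`, which bears H8 and C8. The product tells what has to happen. C8-C9 forms, N3-H8 forms, and C8-H8 breaks, all in the same step.

From the structures alone, the forecaster pictured H8 moving like a hydride toward a nitrogen made receptive by its double bond to the charged oxygen. The forecaster reasoned that the two hydroxyl groups on C8 would steady the positive character left there as H8 departs. It reasoned that such a well-paired transfer from a high-energy starting material should cost little to start. The forecaster also thought that the light, already polarised hydrogen would travel further than the two carbons would close on each other. The new bond to nitrogen was therefore expected to be rather short at the saddle point, and the carbon-carbon contact was expected to be still long.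

Now the geometry. The optimised saddle point has C8-C9 at 2.46 Å and N3-H8 at 1.29 Å and C8-H8 at 1.39 Å at the transition state. On the carbon-carbon contact, the forecast of 2.25 Å for C8-C9 was 0.21 Å too short. For the hydrogen's approach to nitrogen, the forecast of 1.40 Å for N3-H8 was 0.11 Å too long, which counts as a hit. What actually moves at the top of the hill? The structure shows a single imaginary frequency of 1510i cm-1, and in that motion C8-H8 makes up 52% of the stretching of the three forming and breaking bonds in the imaginary mode, while C8-C9 makes up 0% of the stretching of the three forming and breaking bonds in the imaginary mode.

How far has each bond come? A word on the yardstick: the bond orders are of Wiberg's kind, in the IAO basis, at B3LYP-D3(BJ)/def2-SVP. By that count N3-H8 has made 51% of its change in bond order at the transition state, and C8-C9 has made 31% of its change in bond order. The blind forecast that N3-H8 would be further along than C8-C9 at the transition state holds: at the transition state, N3-H8 is further along than C8-C9. As to its place between the two ends, the transition state is central.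

Next, the cost of bending each molecule into shape, for which a convention is needed: barriers are counted from the complex of the two partners; unless something else is named they are given in electronic energy, in the gas phase, at M06-2X/def2-TZVP//B3LYP-D3(BJ)/def2-SVP. Splitting the energy at the saddle point between the two molecules, the electronic distortion energy of partner B at B3LYP-D3(BJ)/def2-SVP in the gas phase, 28.0 kcal/mol, is larger than that of partner A, 14.4 kcal/mol.

That leaves the height of the climb. The calculation arrives at a 27.2 kcal/mol barrier in electronic energy above the complex of the two partners at M06-2X/def2-TZVP//B3LYP-D3(BJ)/def2-SVP in the gas phase. Changing the functional is a useful check: keeping the structures of the saddle point and of the minima on both sides as B3LYP-D3(BJ)/def2-SVP gave them, the barrier in electronic energy above the complex of the two partners in the gas phase is 27.4 kcal/mol at B3LYP-D3(BJ)/def2-SVP, 26.5 kcal/mol at ωB97M-V/def2-TZVP and 27.2 kcal/mol at M06-2X/def2-TZVP. The step ends with a reaction energy of -58.7 kcal/mol in electronic energy between the minima at the two ends of the path at M06-2X/def2-TZVP//B3LYP-D3(BJ)/def2-SVP in the gas phase. The blind forecast of 14.0 kcal/mol for the barrier in electronic energy above the complex of the two partners at M06-2X/def2-TZVP//B3LYP-D3(BJ)/def2-SVP in the gas phase was 13.2 kcal/mol too low.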